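The forecaster's first thought on seeing `CC(=O)N(C)[C:6]1=[C:5](C)[CH2:9][C:4](=[O:3])[CH2:1]1>>CC(=O)N(C)[C:6]([C:5](C)=[CH2:9])=[CH2:1].[C-:4]#[O+:3]` was that the carbonyl carbon of the five-membered ring should leave with its oxygen. The step drawn here, read from left to right, is a cheletropic loss of carbon monoxide from a cyclic ketone to a diene.

The ring of `CC(=O)N(C)[C:6]1=[C:5](C)[CH2:9][C:4](=[O:3])[CH2:1]1` has five atoms: C1, C4, C9, C5 and C6. C4 carries the carbonyl oxygen O3 and is bonded to the two methylene carbons C1 and C9. The ring double bond C5-C6 lies opposite C4. C6 bears the amide nitrogen, which also carries a methyl group and an acetyl group, and C5 bears a methyl group. On the right of the arrow stand the diene `[CH2:9]=[C:5](C)[C:6](=[CH2:1])N(C)C(C)=O` and carbon monoxide `[C-:4]#[O+:3]`. C9-C4 and C1-C4 break in this step. C9-C5 rises to a double bond, C6-C1 rises to a double bond, C4-O3 rises to a triple bond, and C5-C6 drops to a single bond.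

The forecaster judged the step to be allowed by orbital symmetry, with no forbidden crossing to pay for. It reasoned that the carbonyl carbon would depart while the two methylene ends rotated. The forecaster argued that the price would be the loss of two carbon-carbon single bonds. It expected the growing pi bonds of the diene and the strengthening carbon-oxygen bond to repay that price only in part at the transition state. The forecaster concluded that this balance would set the barrier, since strong electronic help should be absent.

The substituents were expected to disturb the symmetry only mildly. The forecaster reasoned that neither group would sit directly on a breaking bond. It expected them to make the cleavage somewhat uneven, and it thought they would leave the barrier nearly untouched. Donation from the nitrogen through C6 should place extra electron density at C5, and that should help C9 accept pi character early. C9-C4 was thought to run ahead of C1-C4, and it should be the longer of the two at the transition state. The forecaster assumed that bond loss would dominate the energetics, so both bonds should be strongly stretched. It reasoned that the diene would not yet be planar at that point, and it concluded that the transition state would be central.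

The ketone in the calculation has a C9-C4 distance of 1.53 Å at the reactant end of the path and a C1-C4 distance of 1.53 Å. Next along the path comes a C9-C4 distance of 2.12 Å at the transition state. The forecast of 2.28 Å for C9-C4 came out 0.16 Å too long. The bond on the other side of C4 has a C1-C4 distance of 2.12 Å. The forecast of 2.15 Å for C1-C4 came out 0.03 Å too long, which counts as a hit. C9-C4 at the transition state, 2.12 Å, and C1-C4, 2.12 Å, are about the same.

How far has each bond changed at this point? Here bond orders are Wiberg bond orders in the IAO basis and charges are IAO charges, at B3LYP-D3(BJ)/def2-SVP. The two bonds to C4 carry a bond order of 0.41 for C9-C4 at the transition state and a bond order of 0.41 for C1-C4. The carbon chain of the diene shows a bond order of 1.41 for C9-C5, a bond order of 1.39 for C6-C1 and a bond order of 1.34 for C5-C6. The departing carbonyl unit shows a bond order of 2.25 for C4-O3. The carbonyl carbon itself carries a charge of 0.39 e on C4 at the reactant end of the path and a charge of 0.21 e on C4 at the transition state. The step has a synchronicity of 1.00 at the transition state. At the transition state, C1-C4 and C9-C4 are about equally far along, and along the path C1-C4 and C9-C4 change together. The path has a single stage. The two breaking bonds have made 58% of their change in bond order on average at the transition state. The blind forecast that the transition state would be central holds: the transition state is central.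

Energy remains. For what follows, barriers are counted from the minimum at the reactant end of the path; unless something else is named they are given in electronic energy, in the gas phase, at PBE0-D3(BJ)/def2-TZVP//B3LYP-D3(BJ)/def2-SVP. Between the two ends of the step the calculation places a 36.4 kcal/mol reaction energy in electronic energy between the minima at the two ends of the path at PBE0-D3(BJ)/def2-TZVP//B3LYP-D3(BJ)/def2-SVP in the gas phase. A continuum medium comes next. Going from the gas phase to the SMD (solvation model based on density) continuum model of toluene at B3LYP-D3(BJ)/def2-SVP, in electronic energy, raises the barrier, counted from the reactant at its lowest located minimum, by 3.2 kcal/mol. Going from the gas phase to the SMD (solvation model based on density) continuum model of acetonitrile at B3LYP-D3(BJ)/def2-SVP, in electronic energy, raises the barrier, counted from the reactant at its lowest located minimum, by 4.3 kcal/mol. The climb itself can be followed across several functionals. With the saddle point and the minima on both sides kept as optimised at B3LYP-D3(BJ)/def2-SVP, the barrier in electronic energy above the minimum at the reactant end of the path in the gas phase comes to 55.6 kcal/mol at B3LYP-D3(BJ)/def2-SVP, 53.6 kcal/mol at B3LYP-D3(BJ)/6-31G(d), 55.6 kcal/mol at M06-2X/def2-TZVP, 60.6 kcal/mol at ωB97X-D/def2-TZVP and 59.6 kcal/mol at PBE0-D3(BJ)/def2-TZVP. The blind forecast of 49.0 kcal/mol for the barrier in electronic energy above the minimum at the reactant end of the path at PBE0-D3(BJ)/def2-TZVP//B3LYP-D3(BJ)/def2-SVP in the gas phase came out 10.6 kcal/mol too low. With the geometries unchanged, a better level, ωB97M-V/def2-TZVP, gives this step a reaction energy of +25.4 kcal/mol.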